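I start with what the drawing shows. Partner A is `CC[CH:5]=[N+:9]=[N-:3]`, which bears N3, C5 and N9, and partner B is `[CH2:8]=[CH:4]N(C)C`, which bears C4 and C8. In `CC[CH:5]=[N+:9]=[N-:3]` an ethyl group sits on C5, and the chain goes on from C5 through N9 to the terminal N3. In `CN(C)[CH:4]=[CH2:8]` a dimethylamino group sits on C4, while C8 is a bare methylene end. The product `CC[C@H:5]1[N:9]=[N:3][C@@H:4](N(C)C)[CH2:8]1` is a five-membered ring. I list the changes. C5-C8 forms. N3-C4 forms. As drawn, C8-C4 drops to a single bond, and so does C5-N9.

Now the view from the structures alone. The forecaster reasoned that both molecules push electrons and that neither is a good taker. It thought that such a poor orbital match should make the climb harder than with an alkene carrying an acceptor group. The forecaster argued that the electron density of the alkene should gather on C8, so the carbon-carbon contact should be the tighter one. It pictured C4 as reluctant to bond to N3, so that contact should stay longer.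

I move to the saddle point. The reacting atoms close a ring of five there. The optimised structure has C5-C8 at 2.17 Å and N3-C4 at 2.46 Å at the transition state. On the carbon-carbon distance, the forecast of 2.15 Å for C5-C8 came out 0.02 Å too short, which counts as a hit. For the other contact: the forecast of 2.45 Å for N3-C4 came out 0.01 Å too short, which counts as a hit.

How far has each bond come? I fix the measure: the bond orders are of Wiberg's kind, in the IAO basis and the charges are IAO charges, at B3LYP-D3(BJ)/def2-SVP. By that measure, C5-C8 stands at 38% of its change in bond order at the transition state, and N3-C4 stands at 26% of its change in bond order. The blind forecast that C5-C8 would be further along than N3-C4 at the transition state has the numbers leaning in its favour: they put C5-C8 ahead, though not by enough on every measure for a firm call. Where does the point lie on the path? I note that this is an early transition state, and the path runs in one stage.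

What does it cost to bend each molecule into this shape? One convention for the energies: barriers are counted from the separated molecules; unless something else is named they are given in electronic energy, in the gas phase, at ωB97M-V/def2-TZVP//B3LYP-D3(BJ)/def2-SVP. The split shows that the 20.3 kcal/mol of electronic energy to distort partner A, the 6.2 kcal/mol of electronic energy to distort partner B and the electronic interaction energy of -13.6 kcal/mol between them add up to the barrier of 12.9 kcal/mol in electronic energy above the separated molecules at B3LYP-D3(BJ)/def2-SVP in the gas phase.

Now the height itself. The calculation finds a barrier in electronic energy above the separated molecules at ωB97M-V/def2-TZVP//B3LYP-D3(BJ)/def2-SVP in the gas phase that comes to 17.7 kcal/mol. The blind forecast of 20.0 kcal/mol for the barrier in electronic energy above the separated molecules at ωB97M-V/def2-TZVP//B3LYP-D3(BJ)/def2-SVP in the gas phase came out 2.3 kcal/mol too high. Where does the step end? The ring closes with a reaction energy in electronic energy between the separate, relaxed molecules of the two sides at ωB97M-V/def2-TZVP//B3LYP-D3(BJ)/def2-SVP in the gas phase that comes to -38.2 kcal/mol.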